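As drawn in `O=[c:3]1[o:4][c:7](-c2cccc(-c3cccc(C(F)(F)F)c3)c2)[n:5][s:6]1>>O=[C:3]=[O:4].FC(F)(F)c1cccc(-c2cccc([C:7]#[N+:5][S-:6])c2)c1`, the reacting ring carbon C7 carries an aryl group, and the reacting ring carbon C3 carries a carbonyl oxygen outside the ring. The step drawn here, read from left to right, is a loss of carbon dioxide from a 1,3,4-oxathiazol-2-one to a nitrile sulfide. The aryl group on C7 is a benzene ring with a second benzene ring at the meta position to C7, and this outer ring has a trifluoromethyl group meta to the bond between the two rings. No group stands directly on O4, N5 or S6. The reactant is a five-membered ring whose atoms run C3, O4, C7, N5, S6 and back to C3. O4 thus links the two ring carbons, while S6 is bonded to C3 and to N5. Two ring bonds break in this step: C7-O4 and S6-C3. These two bonds share no atom, so the ring opens into two fragments. One fragment holds C3, O4 and the carbonyl oxygen; the other holds C7, N5, S6 and the aryl group. In the small product `O=[C:3]=[O:4]`, C3-O4 rises to a double bond, and C3 bears two oxygens and nothing else. In the second product, `FC(F)(F)c1cccc(-c2cccc([C:7]#[N+:5][S-:6])c2)c1`, C7-N5 is drawn as a triple bond, and C7 keeps the aryl group as its one other neighbour. N5 bears a formal positive charge, and S6, now bonded to N5 alone, bears a formal negative charge. The two benzene rings and the trifluoromethyl group have no bond among those that change.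

Counted from the reactant at its lowest located minimum: electronic energies, gas phase, geometries from B3LYP-D3(BJ)/def2-SVP throughout. This step's barrier reads 33.9 kcal/mol at B3LYP-D3(BJ)/def2-SVP and 33.2 kcal/mol at B3LYP-D3(BJ)/def2-TZVP, a move by -0.7 kcal/mol. Among the 97 steps of its class computed alike the median move is -0.6 kcal/mol; between -0.8 kcal/mol and -0.3 kcal/mol lie eight of ten: this step lies inside that span. The barrier at B3LYP-D3(BJ)/def2-SVP with the class's median added came within 0.3 kcal/mol of the barrier at B3LYP-D3(BJ)/def2-TZVP in eight of ten or more of these steps: allow for as much on a next step of the class. On this step itself 33.9 kcal/mol with the median added gives 33.3 kcal/mol, 0.1 kcal/mol from the 33.2 kcal/mol at B3LYP-D3(BJ)/def2-TZVP: within that allowance. B3LYP-D3(BJ)/def2-TZVP puts this step's barrier too low: on the same geometries ωB97M-V/def2-TZVP gives 41.5 kcal/mol.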